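What could a forecaster see here, and what could it not? It saw the two drawn sides of the step and the bonds that change, but it saw no energy and no length. The step as drawn is `N(C(NCC)=O)C[C@@]1(C(=O)N[c:4]2ncc(-c3ccccc3S(=O)(=O)N)[cH:6][cH:3]2)CC(=NO1)c1cc(N)c(Cl)cc1.[CH3:1]>>[C:4]1(NC([C@@]2(CNC(NCC)=O)ON=C(C2)c2cc(c(Cl)cc2)N)=O)N=CC(=[CH:6][C@@H:3]1[CH3:1])c1c(S(=O)(N)=O)cccc1`. The step is an addition of a small carbon radical to a ring carbon of a six-membered aromatic ring.

What do the structures themselves settle? The substrate has a six-membered ring with one nitrogen atom. C3 bears a hydrogen and is bonded to C4 and C6. C4 carries the amide nitrogen. The C3-C1 bond forms, and C4-C3 and C3-C6 each falls to a single bond in the product as drawn. That leaves two things to be known: how high the barrier is, and how long C3-C1 is at the transition state.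

The forecaster reasoned that the new bond would be bought at the cost of ring conjugation. It thought the methyl radical should add slightly more readily to this electron-poor ring than to benzene. The forecaster argued that the amido group on C4 would stabilise the spin developing there. On both counts it expected a barrier a little below that of simple methyl additions to aromatic rings. For the new bond it expected an early transition state. The forecaster pictured that bond as long, with C3 starting to pyramidalise. It guessed a length slightly under the typical one for such additions.

How high, then, is the barrier? An answer needs a stated basis: gas-phase electronic energy is meant, measured from the separate molecules. OrbMol v2 (a neural network potential) yielded the structures and energies. The calculation arrives at a barrier of 6.3 kcal/mol. The blind guess of 7.5 kcal/mol for the barrier proved 1.2 kcal/mol too high. The path was traced from one initial conformer.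

And how do the two sides of the step compare? Between them stands a -18.6 kcal/mol reaction energy between the isolated, relaxed molecules of the two sides.

What do the ring bonds around the attacked carbon look like in each structure? The first of them shows a C4-C3 distance of 1.39 Å at the start of the path, then C4-C3 measuring 1.42 Å in the transition state, then C4-C3 measuring 1.50 Å at the path's end. Its neighbour on the other side of C3 shows C3-C6 at 1.38 Å in the path's first minimum, then C3-C6 measuring 1.41 Å at the saddle point, then C3-C6 measuring 1.50 Å at the product end of the path.

What remains is the new bond. The optimised product has C3-C1 of length 1.55 Å at the product end, and the saddle point has C3-C1 at 2.19 Å at the transition state. The guess of 2.28 Å for C3-C1 ended up 0.09 Å too long. The potential imitates ωB97M-V/def2-TZVPD. To agree with DFT on similar steps, the energy of the separated reactants was raised by four tenths of a kcal/mol.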